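`CCC/[C:4]([CH3:1])=[CH:9]/[C:8](C)=[N:6]/C`

Read as drawn, the reactant carries a propyl group and a methyl group, C1, on C4, a lone hydrogen on C9, a methyl group on C8 and another methyl group on N6. The chain runs from C1 through C4, C9 and C8 to N6, with C4-C9 and C8-N6 drawn as double bonds and H1 as one of the three hydrogens on C1. The reaction as drawn is `CCC/[C:4]([CH3:1])=[CH:9]/[C:8](C)=[N:6]/C>>CCC[C:4](=[CH2:1])/[CH:9]=[C:8](/C)[NH:6]C`.

The step drawn here, read from left to right, is a [1,5] sigmatropic shift of hydrogen from a methyl group, cis to the imine carbon and facing the lone pair of nitrogen, to the nitrogen of a 1-azadiene, giving a dienamine. In the drawing H1-C1 breaks and H1-N6 forms. C1-C4 rises to a double bond and C9-C8 rises to a double bond, while C4-C9 drops to a single bond and C8-N6 drops to a single bond. On the right-hand side N6 carries the former H1 and its methyl group, and C1 stands as a methylene end on C4.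

From these structures the forecaster reasoned that H1 could pass from carbon to nitrogen in one concerted motion with the double bonds shifting along. No charged or radical intermediate should be needed, so the path should run in one stage. The forecaster reasoned that the barrier should be high because H1 would have to stretch away from a strong carbon-hydrogen bond. The nitrogen should help somewhat by accepting the hydrogen more readily than a carbon would. Reactant and product were expected to lie close in energy, so the transition state should sit roughly midway with the hydrogen about equally shared. The forecaster assumed that H1-C1 would break as the earlier change, with H1-N6 trailing slightly within the same stage.

In what follows, energies are given in electronic energy at B3LYP-D3(BJ)/def2-SVP in the gas phase and a barrier is counted from the minimum at the reactant end of the path, unless something else is named. Likewise, by bond order is meant the Wiberg bond order in the IAO basis, by charge the IAO charge. As for H1 with C1 and N6, 3% of the way along the stretch of the path in which the bonds change, the electronic energy at B3LYP-D3(BJ)/def2-SVP in the gas phase lies 8.3 kcal/mol above the minimum at the reactant end of the path; H1-N6 measures 1.91 Å (bond order 0.06), H1-C1 measures 1.10 Å (0.88).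

Where does the transition state lie? 44% of the stretch of the path in which the bonds change lies before the transition state. The blind forecast that the transition state would be central holds: the two forming and breaking bonds have made 51% of their change in bond order at the transition state, on average: by that measure (under 40% early, over 60% late) it is central; where it lies on the way, in per cent of the stretch, is another measure.

How high does it stand? For the transition state the calculation finds a barrier of 27.0 kcal/mol above the minimum at the reactant end of the path, in electronic energy at ωB97M-V/def2-TZVP//B3LYP-D3(BJ)/def2-SVP in the gas phase. The path itself has a barrier of 22.8 kcal/mol above the minimum at the reactant end of the path, in electronic energy at B3LYP-D3(BJ)/def2-SVP in the gas phase. The blind forecast of 33.0 kcal/mol for the barrier in electronic energy above the minimum at the reactant end of the path at B3LYP-D3(BJ)/def2-SVP in the gas phase proved 10.2 kcal/mol too high.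

Do H1-C1 and H1-N6 change together or one after the other? H1-C1 reaches half of its change at 43% of the stretch of the path in which the bonds change, and H1-N6 reaches half of its change at 44% of that stretch. Turning to the sequence, the blind forecast that H1-C1 would change before H1-N6 along the path stays open: the calculation does not settle it. For the overall course, the forecast that the path would run in one stage holds: the path runs in one stage.

Then, for H1-N6 and H1-C1, 95% of the way along the stretch of the path in which the bonds change, the electronic energy at B3LYP-D3(BJ)/def2-SVP in the gas phase lies 8.2 kcal/mol above the minimum at the reactant end of the path; H1-N6 measures 1.02 Å (bond order 0.82), H1-C1 measures 1.90 Å (0.06). At 95% of that stretch the path is not yet at its end: the energy there lies 5.8 kcal/mol above the minimum at the product end of the path. The calculation gives a reaction energy that comes to 2.4 kcal/mol between the minima at the two ends of the path, in electronic energy at B3LYP-D3(BJ)/def2-SVP in the gas phase.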